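I read the drawing before anything else: `C/[CH:3]=[C:7](/C)[O:1][B:5](C)C.C[CH:9]=[O:2]>>C[C@@H:3]([C:7](C)=[O:1])[C@H:9](C)[O:2][B:5](C)C`. C3 carries a methyl group and a hydrogen, and it is double-bonded to C7. C7 carries a methyl group and O1. O1 sits on B5, and B5 carries two methyl groups. On the other partner, C9 carries a methyl group and a hydrogen, and it is double-bonded to O2.

Now the bonds. Two bonds form, C3-C9 and B5-O2. One breaks, O1-B5. C7-O1 rises to a double bond. C3-C7 drops to a single bond. O2-C9 drops to a single bond. The step drawn here, read from left to right, is an aldol addition of a boron enolate to an aldehyde over a ring of six in which boron passes from the enolate's oxygen to the aldehyde's. I count the ring: C3, C7, O1, B5, O2, C9, six atoms. At the transition state the calculation has them in a boat.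

What should happen here? The forecaster reasoned that the new carbon-carbon bond would be the driving event. It thought boron would simply slide from O1 to O2 as electron density moved into that new bond. It expected O1-B5 to lengthen only after C3-C9 had largely formed. C3-C9 should therefore change before O1-B5. The forecaster expected a low barrier, since the ring of six would be pre-organized. The boat should cost some eclipsing on top of that. The forecaster judged that the transition state would be central, since C3-C9 should still be long there. The forecaster expected one stage, a single concerted event with no intermediate.

Now I walk the path myself. Barriers are counted from the complex of the two partners; unless something else is named they are given in electronic energy, in the gas phase, at B3LYP-D3(BJ)/def2-SVP. Bond orders are Wiberg bond orders in the IAO basis. I put my eye on B5-O2 and O1-B5. 25% into the stretch of the path in which the bonds change, the electronic energy at B3LYP-D3(BJ)/def2-SVP in the gas phase stands at 9.0 kcal/mol above the complex of the two partners; C3-C9 is 2.96 Å long (bond order 0.06), B5-O2 is 1.89 Å long (0.37), O1-B5 is 1.44 Å long (0.93).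

Where does the transition state lie? The transition state comes at 52% of the stretch of the path in which the bonds change. The blind forecast that the transition state would be central holds: the three forming and breaking bonds have made 42% of their change in bond order at the transition state, on average: by that measure (under 40% early, over 60% late) it is central; where it lies on the way, in per cent of the stretch, is another measure.

How high is the climb? The calculation finds a barrier in electronic energy above the complex of the two partners at ωB97M-V/def2-TZVP//B3LYP-D3(BJ)/def2-SVP in the gas phase that comes to 14.0 kcal/mol. Beside it stands a barrier in electronic energy above the complex of the two partners at B3LYP-D3(BJ)/def2-SVP in the gas phase that comes to 11.8 kcal/mol. The blind forecast of 9.0 kcal/mol for the barrier in electronic energy above the complex of the two partners at B3LYP-D3(BJ)/def2-SVP in the gas phase was 2.8 kcal/mol too low.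

Do C3-C9 and O1-B5 change together or one after the other? The blind forecast that C3-C9 would change before O1-B5 along the path does not hold: along the path C3-C9 and O1-B5 change together. I want the place of each bond. C3-C9 is half changed at 60% of the stretch of the path in which the bonds change, and O1-B5 is half changed at 61% of that stretch. B5-O2 needs its own look. B5-O2 is half changed at 45% of that stretch. At the transition state, C3-C9 is less advanced than B5-O2.

How many stages does the path run in? The blind forecast that the path would run in one stage does not hold: the path runs in two stages through a single transition state, with no minimum between them.

Next I turn to O1-B5, the bond that breaks, and to C3-C9, the bond that forms. 75% into the stretch of the path in which the bonds change, the electronic energy at B3LYP-D3(BJ)/def2-SVP in the gas phase stands at 1.2 kcal/mol below the complex of the two partners; C3-C9 is 1.69 Å long (bond order 0.84), B5-O2 is 1.44 Å long (0.98), O1-B5 is 1.88 Å long (0.34). The point at 75% of that stretch is not the path's end: its energy stands 16.8 kcal/mol above the minimum at the product end of the path. The step has a reaction energy in electronic energy between the minima at the two ends of the path at B3LYP-D3(BJ)/def2-SVP in the gas phase that comes to -18.0 kcal/mol.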